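Bonds to make and break in `[CH:2](COc1c(ccc([c:1]1)[C@H](O)C=C)OCc1ccccc1)=[CH2:4]>>O(c1c2[c:1](c(cc1)[C@@H](C=C)O)[CH2:4][CH:2]CO2)Cc1ccccc1`: C4-C1 has to form. As drawn, nothing has to break. C4-C2 drops to a single bond. Now the atoms around them. C1 is the radical carbon of the benzene ring. One neighbour of C1 carries the allyl group through oxygen. The other neighbour carries the side chain with the hydroxyl and vinyl groups. C4 is the terminal methylene of the allyl group, and C2 is its inner carbon. In the product, C2 carries the radical. The new ring runs through C1, C4, C2, the methylene carbon, the ether oxygen and the ring carbon next to C1. In kind, the step is an attack of an aryl radical on an allyl group that makes a six-membered ring.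

I want the geometry now. I begin with C4-C2 of length 1.32 Å at the path's start. How close do C4 and C1 come at the saddle point? What length does C4-C2 have there? The calculation returns C4-C1 measuring 2.31 Å in the transition structure, with C4-C2 measuring 1.35 Å in the transition structure. Next I turn to the product picture. I note a C4-C1 separation of 1.51 Å in the path's last minimum and C4-C2 measuring 1.48 Å at the path's end.

That settles the structures. Two energy questions remain. How high is the step, and where does it finish? The origin of the structures and energies is OrbMol v2, a neural network potential. Throughout, barriers start from the minimum at the start of the path, in gas-phase free energy (298 K and 1 atm, Grimme's treatment of low modes). This step has a barrier of 6.9 kcal/mol. I write down the last number: the computation finds a -36.2 kcal/mol reaction energy between the two end minima. The barrier comes from one initial conformer. The potential imitates ωB97M-V in def2-TZVPD.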